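Can you walk me through this step, `N#C/[CH:7]=[CH:1]/[CH:5]=[CH2:6].c1ccc([C:3](c2ccccc2)=[S:8])cc1>>N#C[C@@H:7]1[CH:1]=[CH:5][CH2:6][S:8][C:3]1(c1ccccc1)c1ccccc1`?

Start with the drawing. Partner A is `[CH2:6]=[CH:5]/[CH:1]=[CH:7]/C#N`, which bears C1, C5, C6 and C7, and partner B is `[S:8]=[C:3](c1ccccc1)c1ccccc1`, which bears C3 and S8. The cyano group sits on C7, at one end of the four-carbon chain, and C6 at the other end is a methylene end. C1 and C5 lie between them and carry only hydrogen. On the other molecule, C3 bears two phenyl groups and is double-bonded to S8.

As drawn, from left to right, this step is a hetero-Diels-Alder reaction of a diene with a thiocarbonyl compound.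

Two bonds form, C7-C3 and C6-S8. The product as drawn holds a six-membered ring. In that ring, C7 keeps the cyano group and C3 keeps both phenyl groups. C3-S8, C7-C1 and C5-C6 each drop to a single bond, and C1-C5 rises to a double bond.

That leaves three things open. Which partner hands electrons to the other? Do C7-C3 and C6-S8 move in step, or does one come first? And how high is the climb?

Take the electrons next. For what comes now, the charges are IAO charges and the bond orders are of Wiberg's kind, in the IAO basis, at B3LYP-D3(BJ)/def2-SVP. On the orbitals, the gap from the HOMO of partner A to the LUMO of partner B at B3LYP-D3(BJ)/def2-SVP, 4.5 eV, is larger than the gap from the HOMO of partner B to the LUMO of partner A at B3LYP-D3(BJ)/def2-SVP, 3.4 eV. Partner B has given up 0.13 e of charge at the transition state. Of the atoms, S8 is the one to watch, and the calculation has S8 with a charge of -0.11 e at the reactant end of the path and S8 with a charge of 0.08 e at the transition state.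

Now the two new bonds. Computed geometry puts C7-C3 at 2.69 Å and C6-S8 at 2.11 Å, and the ring ends up with C7-C3 at 1.56 Å at the product end of the path and C6-S8 at 1.82 Å. How far has each come? The bond order of C6-S8 at the transition state, 0.65, is larger than that of C7-C3, 0.17. C6-S8 has made 65% of its change in bond order at the transition state, whereas C7-C3 has made 18% of its change in bond order. Along the path C6-S8 changes before C7-C3.

What of the drawn double bonds? The optimised structure has a C3-S8 bond order of 1.31 at the transition state and a C7-C1 bond order of 1.44. And where on the way from reactants to product does this point lie? The path runs in one stage, and the saddle point is central.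

Last of all, the energy. The setting, unless another is named: electronic energy with zero-point energy, ωB97M-V/def2-TZVP//B3LYP-D3(BJ)/def2-SVP, the gas phase, with a barrier measured from the separated molecules. The climb comes out as a 13.9 kcal/mol barrier in electronic energy with zero-point energy above the separated molecules at ωB97M-V/def2-TZVP//B3LYP-D3(BJ)/def2-SVP in the gas phase. Where does the step end? Its end comes with a -28.6 kcal/mol reaction energy in electronic energy with zero-point energy between the separate, relaxed molecules of the two sides at ωB97M-V/def2-TZVP//B3LYP-D3(BJ)/def2-SVP in the gas phase.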